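Exam question: what is the barrier of this step at two levels of theory, where does the step stand in its class, and what is to be allowed for on a next step of that class?

The reaction as drawn, `Clc1ccccc1[C:7]#[N+:3][S-:1].FC(F)(F)[C:2]#[CH:4]>>FC(F)(F)[c:2]1[c:7](-c2ccccc2Cl)[n:3][s:1][cH:4]1`, has an ortho-chlorophenyl group on C7, a trifluoromethyl group on C2 and a hydrogen on C4, while N3 and S1 carry no substituent. As drawn, from left to right, this step is a 1,3-dipolar cycloaddition of a nitrile sulfide to an alkyne.

The nitrile sulfide is a chain of three atoms attached to the aryl ring. C7 and N3 are joined by a triple bond, and N3 in turn is joined to S1. N3 carries the formal positive charge and S1 the formal negative charge, which leaves the molecule neutral overall. The chlorine stands on the ring carbon next to the one that bears C7. The alkyne is terminal: C2 and C4 are joined by a triple bond, C4 is the end of the chain, and C2 is attached to the carbon that carries the three fluorines.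

The two ends of the three-atom chain, C7 and S1, are the atoms that bond to the alkyne. C7-C2 forms, joining the aryl-bearing carbon to the alkyne carbon with the trifluoromethyl group. S1-C4 forms, joining the sulfur to the alkyne carbon with the hydrogen. Two bonds form and none breaks. C7-N3 and C2-C4, each drawn triple in its reactant, become bonds of the new ring.

The product holds a new five-membered ring in which the formal charges are gone. The aryl group on C7 and the trifluoromethyl group on C2 now stand on neighbouring ring carbons, and C4 keeps its hydrogen and is bonded to S1.

Barriers from the separated molecules, in electronic energy, in the gas phase, on geometries optimised at B3LYP-D3(BJ)/def2-SVP.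

2.7 kcal/mol at B3LYP-D3(BJ)/def2-SVP, 6.1 kcal/mol at B3LYP-D3(BJ)/def2-TZVP: this step's barrier moves by +3.4 kcal/mol between the two.

Its class, 322 steps computed alike, has a median of +2.3 kcal/mol for that change, with eight of ten from +1.8 kcal/mol to +3.4 kcal/mol: this step lies at the upper edge of that span.

In eight of ten or more of these steps the class's median, added to the barrier at B3LYP-D3(BJ)/def2-SVP, gave the barrier at B3LYP-D3(BJ)/def2-TZVP to within 1.1 kcal/mol: on a next step of the class computed alike allow for that much.

This step's own sum, 5.0 kcal/mol, misses its barrier at B3LYP-D3(BJ)/def2-TZVP by 1.1 kcal/mol: within the allowance; taken as it is, the barrier at B3LYP-D3(BJ)/def2-SVP misses that at B3LYP-D3(BJ)/def2-TZVP by 3.4 kcal/mol; this step is one of the 322 steps counted.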